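For the step `CC(=O)c1ccc([C:7](=[O:5])[CH:1]=[C:3]=[O:4])cc1.[CH:8]#[CH:9]>>CC(=O)c1ccc(-[c:7]2[o:5][cH:8][cH:9][c:3](=[O:4])[cH:1]2)cc1`, which bonds change at which atoms, and how far along its path does the saddle point lie?

Two bonds have to be made, O5-C8 and C3-C9; no bond has to be broken outright, and all other changes in the drawing are changes of bond order. As drawn, from left to right, this step is a [4+2] cycloaddition of an alpha-oxoketene with an alkyne to a 4H-pyran-4-one.

The alpha-oxoketene is built on a benzene ring with two groups para to each other. One is an acetyl group, which stands outside the bonds that change. The other is the ketone carbon C7, double-bonded to O5 and joined by a single bond to C1. C1 bears one hydrogen and is double-bonded to C3, and C3 is double-bonded to O4, so C1, C3 and O4 make up the ketene unit. The atoms of this partner that gain a new bond are thus O5 at one end of the chain O5, C7, C1, C3 and C3 at the other, with C7 and C1 between them. The alkyne is ethyne itself: C8 and C9 are joined by a triple bond, and each bears one hydrogen and no other group.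

O5 takes up C8 and C3 takes up C9. In the product the ring runs O5, C8, C9, C3, C1, C7 and back to O5, and it has six members. In that ring O5-C7 drops to a single bond, C1-C3 drops to a single bond, and C7-C1 rises to a double bond. C8-C9 goes from the triple bond of the alkyne to a double bond. O4 stays on C3 as the carbonyl oxygen of the ring, and C3 now has C1, C9 and O4 as neighbours. C7 keeps its para-acetylphenyl group and now stands in the ring next to O5. C1 keeps its hydrogen and stands between C7 and C3. C8, next to O5, and C9, next to C3, keep their hydrogens.

How far a bond has come means the share that it has made of its change in Wiberg bond order between the path's two ends; energies are electronic, at B3LYP-D3(BJ)/def2-SVP, in the gas phase, counted from the complex of the two partners. This step's barrier is 19.9 kcal/mol and its reaction energy -59.2 kcal/mol. The saddle point has O5-C8 at 2.18 Å (bond order 0.19) and C3-C9 at 2.08 Å (bond order 0.33). 24%: so far, on the mean, the two forming bonds have come at the saddle point; over 102 steps of the class, computed alike, the median is 24%, and the middle eight tenths run from 15% to 27%: this step lies inside that span. Up to a reaction energy of -58.8 kcal/mol, their median, these steps make up the more downhill half, with saddle points at a median of 21%; the other half at 26%: in this class the bonds have come less far at the saddle points of the more downhill steps; this step is of the more downhill half. Its class beside two others computed alike, in the order of their median reaction energies; each gives that median and the median of how far the bonds have come at the saddle points: this step's own class, 102 steps: -58.8 kcal/mol, 24%; 371 steps of the kind a [2+2] cycloaddition of a ketene with a carbonyl compound to a beta-lactone: -30.4 kcal/mol, 34%; 61 steps of the kind a Chugaev elimination: +3.3 kcal/mol, 45%. In 0 of every 100 steps of this step's class the bond that stands in O5-C8's place is further along at the saddle point than the one in C3-C9's, in 81 the other way round; in 19 the two are level or no call can be made; for this step no call can be made. In this step's class the bonds have come within 9 points of the class's median in eight of ten or more of the steps: so much to allow for on a next step of the class; less far the more downhill that next step is.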